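`CC(=O)[N-:5]/[N+:3](C)=[N:2]/C.C1C[CH:6]=[CH:7]O1`

An acetyl group sits on N5 of `CC(=O)[N-:5]/[N+:3](C)=[N:2]/C`, one end of a chain of three nitrogen atoms, and N5 bears the formal negative charge. The middle atom N3 bears the formal positive charge and a methyl group, and the other end, N2, bears a methyl group. In `CC[N-:5]/[N+:3](C)=[N:2]/C` an ethyl group takes the place of the acetyl group on N5, and the rest of the molecule stays the same. The partner in both members is `C1C[CH:6]=[CH:7]O1`, a ring of five atoms with a double bond between C6 and C7, and C7 is bonded to the ring oxygen. For the acetyl member the reaction is drawn as `CC(=O)[N-:5]/[N+:3](C)=[N:2]/C.C1C[CH:6]=[CH:7]O1>>CC(=O)[N:5]1[N:3](C)[N:2](C)[C@@H:7]2OCC[C@H:6]12`: the two bonds N2-C7 and N5-C6 form, and a new ring closes. The group that varies stands on N5, an atom that gains a bond.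

The forecaster reasoned that the ring oxygen would push electron density onto C6 and C7. It reasoned that such an alkene should react best with a dipole able to accept charge. The forecaster expected the acetyl group to draw charge away from N5 and to lower the accepting orbital of the nitrogen chain. It thought that the ethyl group would leave the negative charge on N5 and give a poor orbital match. The forecaster expected the acetyl member to have the lower barrier and guessed a size for the gap.

What follows is electronic energy at ωB97M-V/def2-TZVP on geometries from B3LYP-D3(BJ)/def2-SVP in the gas phase, with each barrier counted from the separated molecules, wherever nothing else is named. Each member's transition state is the exo one; the endo paths are not compared here. The blind forecast that the acetyl member would have the lower barrier holds: the barrier in electronic energy above the separated molecules at ωB97M-V/def2-TZVP//B3LYP-D3(BJ)/def2-SVP in the gas phase for the ethyl member, 23.9 kcal/mol, is higher than that for the acetyl member, 12.5 kcal/mol. As for the size of the gap, the blind forecast of 4.0 kcal/mol for the gap by which the acetyl member would lie below the other, both barriers taken in electronic energy above the separated molecules at ωB97M-V/def2-TZVP//B3LYP-D3(BJ)/def2-SVP in the gas phase, came out 7.4 kcal/mol too small. In the calculation, the barrier in electronic energy above the separated molecules at ωB97M-V/def2-TZVP//B3LYP-D3(BJ)/def2-SVP in the gas phase of the ethyl member lies 11.4 kcal/mol above that of the acetyl member. The barrier in electronic energy above the separated molecules at B3LYP-D3(BJ)/def2-SVP in the gas phase for the ethyl member, 18.4 kcal/mol, is higher than that for the acetyl member, 4.7 kcal/mol.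

What do the two saddle points look like? By bond order is meant the Wiberg bond order in the IAO basis, by charge the IAO charge, at B3LYP-D3(BJ)/def2-SVP. The transition state is early in both members. The two members are about the same in the mean share of their change in bond order that the two forming bonds have made, the charge on N5 and the charge on C7, all at the transition state. Turning to the two new bonds, at the transition state of the ethyl member, N2-C7 and N5-C6 are about equally far along. As a measure of how evenly the two bonds change, the synchronicity at the transition state of the ethyl member, 1.00, is larger than that at the transition state of the acetyl member, 0.94. At the end of the step, with the new ring closed, the reaction energy in electronic energy between the separate, relaxed molecules of the two sides at ωB97M-V/def2-TZVP//B3LYP-D3(BJ)/def2-SVP in the gas phase for the acetyl member, -47.2 kcal/mol, is lower than that for the ethyl member, -38.4 kcal/mol.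

Back at the transition state, C6 is the alkene carbon that meets N5, the atom with the varied group. The charge on C6 at the transition state of the ethyl member, -0.19 e, is more negative than that at the transition state of the acetyl member, -0.15 e. N2 stands at the other end of the nitrogen chain and meets C7. The charge on N2 at the transition state of the ethyl member, -0.25 e, is more negative than that at the transition state of the acetyl member, -0.20 e. Does the charge on N2 at the transition state go along with the barrier? In this pair the lower barrier in electronic energy above the separated molecules at ωB97M-V/def2-TZVP//B3LYP-D3(BJ)/def2-SVP in the gas phase goes with the less negative charge on N2 at the transition state.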